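Question: for the loss of molecular hydrogen from `NCC=O`, what barrier does each level of theory give when one set of optimised geometries is used throughout?

Answer. Start from the structures as drawn. In `N[CH2:8][CH:5]=O` the carbon C8 carries the amino group and the hydrogen H8, and it is bonded to C5. C5 is the aldehyde carbon: it holds the doubly bonded oxygen and the hydrogen H5. The two hydrogens that leave sit on neighbouring carbons. The products are `N[CH:8]=[C:5]=O` and `[H][H]`. To get there, C8-H8 breaks, C5-H5 breaks, and H5-H8 forms. C8-C5, drawn single in the reactant, rises to a double bond in the product, where C5 is doubly bonded to both of its neighbours. At the saddle point the reacting atoms C8, H8, H5 and C5 form a ring of four atoms.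

The saddle point and the minima on both sides were optimised at B3LYP-D3(BJ)/def2-SVP; every other level is a single point on those structures. How high is the barrier, and what does it cost to reach the products? On conventions, what follows is electronic energy at B3LYP-D3(BJ)/def2-SVP in the gas phase wherever nothing else is named, with each barrier counted from the minimum at the reactant end of the path. For this step the calculation finds a barrier of 76.9 kcal/mol in electronic energy above the minimum at the reactant end of the path at B3LYP-D3(BJ)/def2-SVP in the gas phase. The products lie at a 37.1 kcal/mol reaction energy in electronic energy between the minima at the two ends of the path at B3LYP-D3(BJ)/def2-SVP in the gas phase.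

What does the dispersion term contribute? Leaving it out gives a barrier of 77.2 kcal/mol in electronic energy above the minimum at the reactant end of the path at B3LYP/def2-SVP//B3LYP-D3(BJ)/def2-SVP in the gas phase, and at B3LYP-D3(BJ)/def2-SVP, in electronic energy, the D3(BJ) dispersion term moves the barrier, counted from the minimum at the reactant end of the path, by 0.3 kcal/mol, which counts as about the same.

Next come the two levels with the other basis set. What do they give for the same step? One of them yields a barrier of 82.5 kcal/mol in electronic energy above the minimum at the reactant end of the path at M06-2X/def2-TZVP//B3LYP-D3(BJ)/def2-SVP in the gas phase, beside a 37.4 kcal/mol reaction energy in electronic energy between the minima at the two ends of the path at M06-2X/def2-TZVP//B3LYP-D3(BJ)/def2-SVP in the gas phase. Against the geometry's own level, in electronic energy in the gas phase, the change from B3LYP-D3(BJ)/def2-SVP to M06-2X/def2-TZVP//B3LYP-D3(BJ)/def2-SVP raises the barrier, counted from the minimum at the reactant end of the path, by 5.6 kcal/mol. The remaining level returns a barrier of 82.3 kcal/mol in electronic energy above the minimum at the reactant end of the path at ωB97M-V/def2-TZVP//B3LYP-D3(BJ)/def2-SVP in the gas phase, beside a 38.4 kcal/mol reaction energy in electronic energy between the minima at the two ends of the path at ωB97M-V/def2-TZVP//B3LYP-D3(BJ)/def2-SVP in the gas phase. Here, in electronic energy in the gas phase, the change from B3LYP-D3(BJ)/def2-SVP to ωB97M-V/def2-TZVP//B3LYP-D3(BJ)/def2-SVP raises the barrier, counted from the minimum at the reactant end of the path, by 5.4 kcal/mol.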